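`CC[S@@+:3]([CH2:2][CH3:7])[CH-:4]c1ccc([N+](=O)[O-])cc1`

The reactant has a sulfur atom, S3, with a positive formal charge, bonded to three carbons: C2, C4 and the methylene end of an ethyl group. C4 carries a negative formal charge and one hydrogen, and it is bonded to a benzene ring with a nitro group in the para position. C2 is the methylene carbon of a second ethyl group, and C7 is the methyl carbon of that same group. One of the hydrogens on C7 is called H7 here. So the opposite formal charges sit on adjacent atoms, and the named hydrogen stands on the carbon next to C2. The step as drawn is `CC[S@@+:3]([CH2:2][CH3:7])[CH-:4]c1ccc([N+](=O)[O-])cc1>>[CH2:7]=[CH2:2].CC[S:3][CH2:4]c1ccc([N+](=O)[O-])cc1`. As drawn, from left to right, this step is an alpha',beta elimination of a free sulfonium ylide over five centres, the ylide carbon taking the beta hydrogen, giving an alkene and a sulfide.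

The drawing fixes what must change. H7-C4 forms, H7-C7 breaks and C2-S3 breaks. C7-C2 rises to a double bond in the alkene `C=C`. S3 and C4 carry no formal charge in the sulfide `CC[S:3][CH2:4]c1ccc([N+](=O)[O-])cc1`, where S3 keeps the other ethyl group and C4 has become a methylene carbon between S3 and the ring. What the structures leave open is the energy and the timing of these changes.

Unless something else is named, an energy here is an electronic energy at B3LYP-D3(BJ)/def2-SVP in the gas phase, and a barrier is counted from the minimum at the reactant end of the path. The bond orders are of Wiberg's kind, in the IAO basis and the charges are IAO charges. Along the path the bonds to look at are H7-C4, H7-C7 and C2-S3. In the calculation, 1% of the way along the stretch of the path in which the bonds change the electronic energy at B3LYP-D3(BJ)/def2-SVP in the gas phase lies 4.3 kcal/mol above the minimum at the reactant end of the path; H7-C4 measures 2.37 Å (bond order 0.03), H7-C7 measures 1.11 Å (0.93), C2-S3 measures 1.94 Å (0.76).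

Where does the transition state lie on this stretch? The transition state lies at 56% of the stretch of the path in which the bonds change. How high does it stand? The calculation gives a 15.6 kcal/mol barrier at B3LYP-D3(BJ)/def2-SVP in the gas phase, in electronic energy, above the minimum at the reactant end of the path. Beside it stands a 24.8 kcal/mol barrier at ωB97M-V/def2-TZVP//B3LYP-D3(BJ)/def2-SVP in the gas phase, in electronic energy, above the minimum at the reactant end of the path. How far have the three forming and breaking bonds gone there? The three forming and breaking bonds have made 43% of their change in bond order at the transition state, on average: by that measure (under 40% early, over 60% late) it is central; where it lies on the way, in per cent of the stretch, is another measure. Do H7-C7 and H7-C4 change together, or one after the other? Along the path H7-C7 and H7-C4 change together. And how does C2-S3 stand against H7-C4 at the transition state? C2-S3 is further along than H7-C4 at the transition state. How does it stand against H7-C7? At the transition state, H7-C7 is less advanced than C2-S3. Along the path the bonds change in one stage.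

Past the transition state the atoms to look at are H7 and C4. Next, 77% of the way along the stretch of the path in which the bonds change the electronic energy at B3LYP-D3(BJ)/def2-SVP in the gas phase lies 1.8 kcal/mol below the minimum at the reactant end of the path; H7-C4 measures 1.11 Å (bond order 0.84), H7-C7 measures 1.84 Å (0.08), C2-S3 measures 2.60 Å (0.12). The path goes on beyond the point at 77% of that stretch: the energy there is still 16.0 kcal/mol above the minimum at the product end of the path. The step has a -17.8 kcal/mol reaction energy at B3LYP-D3(BJ)/def2-SVP in the gas phase, in electronic energy, between the minima at the two ends of the path.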